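The bonds to be made in `C[N-:9][N+:3]#[C:7]C(F)(F)F.C1COC([C:5]#[CH:2])O1>>C[n:9]1[n:3][c:7](C(F)(F)F)[c:5](C2OCCO2)[cH:2]1` are C7-C5 and N9-C2, and as drawn no bond has to break. On the left, N3 carries a formal positive charge and N9 a formal negative one. N9 bears the methyl group, and C7, triply bonded to N3, bears the trifluoromethyl group. In the alkyne, C2 carries a hydrogen and C5 carries a five-membered ring with two oxygen atoms. On the right, N9, N3, C7, C5 and C2 make up a five-membered ring. C7-N3 and C5-C2, triple on the left, are ring bonds on the right. The step drawn here, read from left to right, is a 1,3-dipolar cycloaddition of a nitrile imine to an alkyne.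

The saddle point, where the reacting atoms form a ring of five atoms, and the minima on both sides were optimised at B3LYP-D3(BJ)/def2-SVP in the gas phase; each other level is a single point on those geometries. How high is the barrier at the level of the optimisation, what does each other level give for the same saddle point, and by how much does each number differ from the first? What follows is electronic energy at B3LYP-D3(BJ)/def2-SVP in the gas phase, with each barrier counted from the complex of the two partners, wherever nothing else is named. The series opens with a barrier of 7.9 kcal/mol above the complex of the two partners, in electronic energy at B3LYP-D3(BJ)/def2-SVP in the gas phase.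

Keeping the functional of the optimisation and changing the basis set, the calculation on the same geometries gives a barrier of 9.0 kcal/mol above the complex of the two partners, in electronic energy at B3LYP-D3(BJ)/def2-TZVP//B3LYP-D3(BJ)/def2-SVP in the gas phase. Another functional comes in with a barrier of 9.1 kcal/mol above the complex of the two partners, in electronic energy at M06-2X/6-31G(d)//B3LYP-D3(BJ)/def2-SVP in the gas phase. That functional on a second basis set gives a barrier of 11.1 kcal/mol above the complex of the two partners, in electronic energy at M06-2X/def2-TZVP//B3LYP-D3(BJ)/def2-SVP in the gas phase. A third functional yields a barrier of 7.9 kcal/mol above the complex of the two partners, in electronic energy at PBE0-D3(BJ)/def2-TZVP//B3LYP-D3(BJ)/def2-SVP in the gas phase. The series of barriers closes with a barrier of 11.1 kcal/mol above the complex of the two partners, in electronic energy at ωB97X-D/def2-TZVP//B3LYP-D3(BJ)/def2-SVP in the gas phase.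

What do the same levels give for the whole step? The level of the optimisation has a -113.7 kcal/mol reaction energy between the minima at the two ends of the path, in electronic energy at B3LYP-D3(BJ)/def2-SVP in the gas phase. The next level has a -106.5 kcal/mol reaction energy between the minima at the two ends of the path, in electronic energy at B3LYP-D3(BJ)/def2-TZVP//B3LYP-D3(BJ)/def2-SVP in the gas phase. The two following levels have a -120.1 kcal/mol reaction energy between the minima at the two ends of the path, in electronic energy at M06-2X/6-31G(d)//B3LYP-D3(BJ)/def2-SVP in the gas phase and a -113.9 kcal/mol reaction energy between the minima at the two ends of the path, in electronic energy at M06-2X/def2-TZVP//B3LYP-D3(BJ)/def2-SVP in the gas phase. The series continues with a -119.2 kcal/mol reaction energy between the minima at the two ends of the path, in electronic energy at PBE0-D3(BJ)/def2-TZVP//B3LYP-D3(BJ)/def2-SVP in the gas phase and ends with a -116.5 kcal/mol reaction energy between the minima at the two ends of the path, in electronic energy at ωB97X-D/def2-TZVP//B3LYP-D3(BJ)/def2-SVP in the gas phase.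

Now each barrier against the one at the level of the optimisation, in the same order. Going from B3LYP-D3(BJ)/def2-SVP to B3LYP-D3(BJ)/def2-TZVP//B3LYP-D3(BJ)/def2-SVP, in electronic energy in the gas phase, raises the barrier, counted from the complex of the two partners, by 1.1 kcal/mol. Next, going from B3LYP-D3(BJ)/def2-SVP to M06-2X/6-31G(d)//B3LYP-D3(BJ)/def2-SVP, in electronic energy in the gas phase, raises the barrier, counted from the complex of the two partners, by 1.2 kcal/mol. On the second basis set, going from B3LYP-D3(BJ)/def2-SVP to M06-2X/def2-TZVP//B3LYP-D3(BJ)/def2-SVP, in electronic energy in the gas phase, raises the barrier, counted from the complex of the two partners, by 3.2 kcal/mol. For the third functional, going from B3LYP-D3(BJ)/def2-SVP to PBE0-D3(BJ)/def2-TZVP//B3LYP-D3(BJ)/def2-SVP, in electronic energy in the gas phase, moves the barrier, counted from the complex of the two partners, by 0.0 kcal/mol: the two values count as about the same. Finally, going from B3LYP-D3(BJ)/def2-SVP to ωB97X-D/def2-TZVP//B3LYP-D3(BJ)/def2-SVP, in electronic energy in the gas phase, raises the barrier, counted from the complex of the two partners, by 3.2 kcal/mol.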